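A: The forecaster saw the two structures, the bonds that change, the level and the medium. It saw no number from the calculation: no energy, no length, no bond order. The step as drawn is `C[C:7](=[CH:6]/[CH3:1])/[CH:4]=[CH:2]/F>>C/[C:7]([CH:6]=[CH2:1])=[CH:4]/[CH2:2]F`

B: What kind of step is that?

A: The step drawn here, read from left to right, is a [1,5]-sigmatropic hydrogen shift.

B: Which bonds are involved?

A: H1 starts on C1 and ends on C2, the carbon that bears the fluorine. H1-C1 breaks and H1-C2 forms. C1-C6 rises to a double bond, and so does C7-C4. C6-C7 drops to a single bond, and so does C4-C2. C7 carries the methyl group on both sides of the arrow.

B: What did the forecaster make of those structures?

A: The forecaster reasoned that the chain would have to fold to bring C1 and C2 within reach of H1. It thought the fluorine would prefer the saturated carbon of the product. It thought the swap of a trisubstituted alkene for a terminal one would work against that, but this tally is mistaken: each side has a trisubstituted alkene, and the net swap is of the disubstituted fluoroalkene for a terminal alkene.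

B: Which way would that balance fall?

A: The forecaster concluded that the step should be close to thermoneutral. It inferred that such a step should have a central transition state, with the hydrogen roughly midway between the two carbons.

B: Any lean between the two partial bonds?

A: The forecaster expected the two lengths to be almost equal. It reasoned that H1-C1 should be a shade shorter since C2 should be a marginally poorer acceptor.

B: And the height of the climb?

A: The forecaster expected a barrier a bit below the unsubstituted case because of the methyl group and the fluorine.

B: Now the calculation. What lies between the two ends?

A: For all that follows, unless something else is named, barriers are counted from the reactant at its lowest located minimum and given in electronic energy, in the gas phase, at ωB97M-V/def2-TZVP//B3LYP-D3(BJ)/def2-SVP. Between the two ends of the step lies a 3.9 kcal/mol reaction energy between the reactant and the product, each at its lowest located minimum, in electronic energy at ωB97M-V/def2-TZVP//B3LYP-D3(BJ)/def2-SVP in the gas phase.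

B: How high is the climb?

A: The calculation arrives at a barrier of 39.0 kcal/mol above the reactant at its lowest located minimum, in electronic energy at ωB97M-V/def2-TZVP//B3LYP-D3(BJ)/def2-SVP in the gas phase. The blind forecast of 36.0 kcal/mol for the barrier in electronic energy above the reactant at its lowest located minimum at ωB97M-V/def2-TZVP//B3LYP-D3(BJ)/def2-SVP in the gas phase turned out 3.0 kcal/mol too low.

B: How is the path built?

A: The path has a single stage. The saddle point carries a single imaginary frequency of 1567i cm-1. H1-C2 makes up 49% of the stretching of the two forming and breaking bonds in the imaginary mode, and H1-C1 makes up 51% of the stretching of the two forming and breaking bonds in the imaginary mode.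

B: Where does H1 stand at that point, seen from C1?

A: The path opens with H1-C1 measuring 1.10 Å at the reactant end of the path and reaches H1-C1 measuring 1.43 Å at the transition state. The forecast of 1.41 Å for H1-C1 turned out 0.02 Å too short, which counts as a hit.

B: And seen from C2?

A: The computed path closes with H1-C2 measuring 1.10 Å at the product end of the path, and the saddle point has H1-C2 measuring 1.43 Å at the transition state. The forecast of 1.44 Å for H1-C2 turned out 0.01 Å too long, which counts as a hit.

B: How far have the bonds come at the saddle point?

A: Here, by bond order is meant the Wiberg bond order in the IAO basis, by charge the IAO charge, at B3LYP-D3(BJ)/def2-SVP. Along the chain, the optimised structure has a C1-C6 bond order of 1.39 at the transition state and a C7-C4 bond order of 1.44. Beside these stand a C6-C7 bond order of 1.42 and a C4-C2 bond order of 1.34.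

B: And the two bonds to hydrogen?

A: The saddle point shows an H1-C2 bond order of 0.46 and an H1-C1 bond order of 0.46. H1-C2 stands at 49% of its change in bond order, and H1-C1 stands at 52% of its change in bond order. On average the two forming and breaking bonds stand at 51% of their change in bond order. The blind forecast that the transition state would be central holds: the transition state is central.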